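In the reactant `C[S@@:9](=[N:3]C(=O)c1ccco1)[C:1](C)(C)[CH3:8]`, sulfur S9 carries a methyl group, a doubly bonded nitrogen N3 and the carbon C1, and C1 bears three methyl groups, one of them C8 with its hydrogen H8. N3 has an acyl group on it, a carbonyl joined to a furan ring. With labels, the step is `C[S@@:9](=[N:3]C(=O)c1ccco1)[C:1](C)(C)[CH3:8]>>C[S:9][NH:3]C(=O)c1ccco1.C[C:1](C)=[CH2:8]`. The step drawn here, read from left to right, is a syn elimination of a sulfilimine over five centres, the nitrogen taking the beta hydrogen, giving an alkene and a sulfenamide. The reactant is a sulfilimine with a configuration drawn at S9, and the sulfur of the sulfenamide `C[S:9][NH:3]C(=O)c1ccco1` has no such mark. H8 passes from C8 to N3: H8-C8 breaks and H8-N3 forms. C1-S9 breaks in the same step, and C8-C1 rises to a double bond. The sulfur-nitrogen link, drawn double in the reactant, is drawn single in the sulfenamide, where N3 holds S9, the former H8 and the acyl group. In the alkene `[CH2:8]=[C:1](C)C`, C1 carries two methyl groups beside its double bond to C8, a methylene end. Every barrier here is an electronic energy at B3LYP-D3(BJ)/def2-SVP; the zero of every barrier is the reactant at its lowest located minimum; a solvent model enters by single points alone, on the geometries optimised in the gas phase. From the gas phase to a conductor-like polarizable continuum model of toluene this step's barrier goes from 19.7 kcal/mol to 20.9 kcal/mol: the change of medium shifts the barrier by +1.2 kcal/mol. Taking the 75 counted steps of the class together, this change of medium moves the barrier by +1.7 kcal/mol in the median; +0.7 kcal/mol to +2.5 kcal/mol covers eight of ten steps; this step is one of the counted; it lies within that span. Where a further step of this class comes in, to get the barrier in the conductor-like model of toluene, add 1.7 kcal/mol to the one in the gas phase; the margin on that is 1.0 kcal/mol, the farthest that the span runs from its median; no error of a continuum model is in that margin, only the spread of the shift; at 1.0 kcal/mol the margin is over half of the median's 1.7 kcal/mol: the rule says which way the barrier shifts rather than how far. Carried out on this step, the rule gives 19.7 kcal/mol plus 1.7 kcal/mol, that is 21.4 kcal/mol, beside 20.9 kcal/mol computed in the conductor-like model of toluene, a distance of 0.5 kcal/mol, inside the margin; with nothing added the gap would be 1.2 kcal/mol. This step's gas-phase barrier is better taken from ωB97M-V/def2-TZVP, which on the same geometries gives 32.1 kcal/mol.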